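In the reaction `[CH:2]#[N+:3][O-:6].CC(=O)O[CH:8]=[C:9](C)C>>CC(=O)O[C@H:8]1[CH:2]=[N:3][O:6][C:9]1(C)C`, an acetoxy group and one hydrogen sit on C8 of the alkene, and two methyl groups sit on C9. As drawn, from left to right, this step is a 1,3-dipolar cycloaddition of a nitrile oxide to an alkene.

The nitrile oxide `[CH:2]#[N+:3][O-:6]` is a chain of three heavy atoms: C2 carries one hydrogen and is triply bonded to N3, and N3 is bonded to O6. As drawn, N3 bears a formal positive charge and O6 a formal negative charge, and the molecule as a whole is neutral. In the alkene `CC(=O)O[CH:8]=[C:9](C)C`, the ester oxygen of the acetoxy group is attached to C8, and C8 is doubly bonded to C9. The carbonyl group of the ester and the two methyl groups stand outside the set of reacting atoms.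

Two bonds form. C2-C8 joins the carbon end of the nitrile oxide to the alkene carbon that bears the acetoxy group, and O6-C9 joins the oxygen end to the alkene carbon that bears the two methyl groups. C8-C9 drops to a single bond. C2-N3, a triple bond in the drawn reactant, is a double bond in the drawn product. The product `CC(=O)O[C@H:8]1[CH:2]=[N:3][O:6][C:9]1(C)C` contains a new five-membered ring of three carbons, one nitrogen and one oxygen, and it carries no formal charges. C8 now bears hydrogen, the acetoxy group, C2 and C9, and it is drawn as a stereocentre. C9 now bears O6 beside its two methyl groups. At the saddle point, C2, N3, O6, C9 and C8 form a ring of five atoms.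

Both barriers are electronic energies in the gas phase, counted from the separated molecules, on geometries from B3LYP-D3(BJ)/def2-SVP. This step's barrier reads 10.7 kcal/mol at B3LYP-D3(BJ)/def2-SVP and 13.1 kcal/mol at B3LYP-D3(BJ)/def2-TZVP, a move by +2.4 kcal/mol. Among the 1,453 steps of its class computed alike the median move is +2.9 kcal/mol; between +2.1 kcal/mol and +4.0 kcal/mol lie eight of ten: this step lies inside that span. Add the class's median to a barrier at B3LYP-D3(BJ)/def2-SVP: in eight of ten or more of these steps the sum lay within 1.1 kcal/mol of the barrier at B3LYP-D3(BJ)/def2-TZVP; on a next step of the class allow for as much. Tried on this step: 13.6 kcal/mol expected, 13.1 kcal/mol found at B3LYP-D3(BJ)/def2-TZVP: off by 0.5 kcal/mol, inside the allowance.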